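`[N-:5]=[N+:9]=[O:1].c1ccc([C:3]#[CH:4])nc1`

Let us draw the ring of five atoms on the board: O1, N9, N5, C3 and C4. Written out, the step is `[N-:5]=[N+:9]=[O:1].c1ccc([C:3]#[CH:4])nc1>>c1ccc(-[c:3]2[n:5][n:9][o:1][cH:4]2)nc1`. The step drawn here, read from left to right, is a 1,3-dipolar cycloaddition of nitrous oxide to an alkyne. In `[N-:5]=[N+:9]=[O:1]` the three atoms run in a chain, N5, N9, O1, with the formal negative charge on N5 and the formal positive charge on N9. In `[CH:4]#[C:3]c1ccccn1` a triple bond joins C3 and C4; C3 carries the pyridine ring, attached at the carbon beside the ring nitrogen, and C4 carries the hydrogen. Two bonds form, O1-C4 and N5-C3, one at each end of the chain. N9 stands between N5 and O1 on both sides of the arrow and gains no new partner. C3 and C4 stay bonded to each other, and the pyridine ring stays on C3. The ring in `c1ccc(-[c:3]2[cH:4][o:1][n:9][n:5]2)nc1` runs C3, N5, N9, O1, C4 and back to C3.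

We have a path to walk now, from the two partners at one end to this ring at the other, and we want numbers along it. Our conventions go on the board at this point: energies are given in electronic energy at B3LYP-D3(BJ)/def2-SVP in the gas phase and a barrier is counted from the complex of the two partners, unless something else is named. For the bonds, the bond orders are of Wiberg's kind, in the IAO basis and the charges are IAO charges.

We keep our eyes on the pairs O1 and C4, N5 and C3: 4% of the way along the stretch of the path in which the bonds change, the electronic energy at B3LYP-D3(BJ)/def2-SVP in the gas phase lies 19.8 kcal/mol above the complex of the two partners; O1-C4 measures 2.38 Å (bond order 0.08), N5-C3 measures 2.41 Å (0.08).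

Where does the transition state lie? The transition state lies at 32% of the stretch of the path in which the bonds change. How high is the pass at that point? The calculation gives a barrier of 27.6 kcal/mol in electronic energy above the complex of the two partners at B3LYP-D3(BJ)/def2-SVP in the gas phase. Right beside it stands a barrier of 31.6 kcal/mol in electronic energy above the complex of the two partners at ωB97M-V/def2-TZVP//B3LYP-D3(BJ)/def2-SVP in the gas phase. How far along their change in bond order do the two forming bonds stand at the transition state? The two forming bonds have made 26% of their change in bond order at the transition state, on average: by that measure (under 40% early, over 60% late) it is early; where it lies on the way, in per cent of the stretch, is another measure. Along the path the bonds change in one stage.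

Now we return to the four atoms O1, C4, N5 and C3: 98% of the way along the stretch of the path in which the bonds change, the electronic energy at B3LYP-D3(BJ)/def2-SVP in the gas phase lies 34.8 kcal/mol below the complex of the two partners; O1-C4 measures 1.40 Å (bond order 1.12), N5-C3 measures 1.44 Å (1.16). From the point at 98% of that stretch the energy has 10.5 kcal/mol yet to fall to the minimum at the product end of the path. For the whole step the calculation finds a -45.3 kcal/mol reaction energy in electronic energy between the minima at the two ends of the path at B3LYP-D3(BJ)/def2-SVP in the gas phase.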